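How far along its path does the saddle point of this step lie, and where does that place the step among others of its class?

At the reactant end of the path, before any bond has started to change, two intact molecules are present, and the whole change reads `CS(=O)(=O)[C:2](C)=[CH2:9].FC(F)(F)[C:10](=[O:7])[O:5][OH:6]>>CS(=O)(=O)[C@@:2]1(C)[CH2:9][O:6]1.FC(F)(F)[C:10]([OH:7])=[O:5]`.

The step drawn here, read from left to right, is an epoxidation of an alkene by a peracid (the Prilezhaev reaction).

The alkene is `[CH2:9]=[C:2](C)S(C)(=O)=O`. Its double bond joins C2 and C9. C9 is a bare methylene end, with two hydrogens and no other group. C2 carries two groups: a methyl group and a methylsulfonyl group, whose sulfur is bonded directly to C2 and bears two oxo oxygens and a second methyl group.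

The peracid is `[O:7]=[C:10]([O:5][OH:6])C(F)(F)F`, trifluoroperacetic acid. Its chain runs from C10 through O5 to O6, and O6, which carries H6, ends the chain. C10 bears the trifluoromethyl group and is doubly bonded to O7. O5 and O6 are the two peroxide oxygens.

O6 is the atom handed over to the alkene. It bonds to both alkene carbons: C9-O6 forms and C2-O6 forms. Its old bonds go: O6-O5 breaks and O6-H6 breaks. H6 passes to the carbonyl oxygen, where H6-O7 forms. Between the alkene carbons, C9-C2 drops to a single bond. Around C10 the two carbon-oxygen bonds trade character: O5-C10 rises to a double bond, and C10-O7 drops to a single bond. Three bonds form and two break, all in the same step.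

One product is the epoxide `C[C@:2]1(S(C)(=O)=O)[CH2:9][O:6]1`, with a three-membered ring of C2, C9 and O6. C2 keeps its methyl group and its methylsulfonyl group and now carries four different groups, while C9 is the methylene member of the ring. The other product is trifluoroacetic acid, `[O:5]=[C:10]([OH:7])C(F)(F)F`. In it the former H6 sits on O7, O5 is the carbonyl oxygen, and C10 still bears the trifluoromethyl group.

At B3LYP-D3(BJ)/def2-SVP in the gas phase: electronic energies, counted from the complex of the two partners; a bond's progress is the share made of its change in Wiberg bond order between the path's two ends.

The barrier comes to 15.6 kcal/mol, the reaction energy to -60.3 kcal/mol.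

At the saddle point C9-O6 measures 2.09 Å (bond order 0.30), C2-O6 measures 2.11 Å (bond order 0.26), H6-O7 measures 1.69 Å (bond order 0.13), O6-H6 measures 1.00 Å (bond order 0.73) and O6-O5 measures 1.81 Å (bond order 0.53).

There the several forming and breaking bonds have come 25% of their way on the mean; in its class, 120 steps computed alike, the median is 28% and eight of ten lie between 23% and 32%: this step lies inside that span.

Up to a reaction energy of -52.6 kcal/mol, their median, these steps make up the more downhill half, with saddle points at a median of 27%; the other half at 29%: in this class the bonds have come less far at the saddle points of the more downhill steps; this step is of the more downhill half.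

Beside two other classes computed alike, from the most downhill on, each with its median reaction energy and the median of how far the bonds have come at its saddle points: this step's class, 120 steps: -52.6 kcal/mol, 28%; a six-electron ring closure of a dienylketene to a cyclohexa-2,4-dienone, 94 steps: -28.2 kcal/mol, 28%; a Cope rearrangement, 509 steps: -2.0 kcal/mol, 49%.

A next step of this step's class has 5 points to allow for around the class's median: eight of ten or more of its steps keep within that; less far the more downhill that next step is.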